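`C[C:2]#[CH:6].Fc1c(F)c(F)c([S:7][OH:5])c(F)c1F>>C/[CH:2]=[CH:6]/[S@:7](c1c(F)c(F)c(F)c(F)c1F)=[O:5]`

`C[C:2]#[CH:6].C1CCC([S:7][OH:5])C1>>C/[CH:2]=[CH:6]/[S@:7](C1CCCC1)=[O:5]`

Each of the two reactions drawn here, read from left to right, is a syn addition of a sulfenic acid to an alkyne over five centres, giving the vinyl sulfoxide.

The single change between the two structures is the group on sulfur, S7: a pentafluorophenyl ring in the pentafluorophenyl member and a cyclopentyl ring in the cyclopentyl member. In the pentafluorophenyl member, S7 is bonded to one carbon of a six-membered carbon ring whose other five carbons each carry a fluorine atom. In the cyclopentyl member, S7 is bonded to one carbon of a saturated five-membered carbon ring. The rest of the drawing is common to both reactions. One partner is propyne, a terminal alkyne with the triple bond C2-C6, a methyl group on C2 and a hydrogen on C6. The other partner is the sulfenic acid, in which S7 carries the varied group and O5, and O5 carries H5.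

Two bonds form and one breaks: C2-H5 forms, C6-S7 forms, and O5-H5 breaks. The varied group stands directly on S7, an atom that gains a bond to C6, and it is itself bonded to none of the other reacting atoms. In each product, C2-C6 is drawn as a double bond, and the sulfur-oxygen link, single in the acid, is drawn double. S7 there carries O5, C6 and the varied group, and the methyl group on C2 stands trans to S7 across the double bond.

The kind of energy and the medium stay the same throughout: electronic energy, in the gas phase; no lower barrier is named where the two lie within 1.0 kcal/mol; both levels use one set of geometries, optimised at B3LYP-D3(BJ)/def2-SVP; the zero of both barriers is the separated molecules. At M06-2X/def2-TZVP the calculation gives 21.3 kcal/mol for the pentafluorophenyl member and 17.7 kcal/mol for the cyclopentyl member: the two lie 3.6 kcal/mol apart, and the cyclopentyl member has the lower barrier. At ωB97M-V/def2-TZVP one finds a barrier of 20.3 kcal/mol for the pentafluorophenyl member and of 17.0 kcal/mol for the cyclopentyl member; the gap is 3.3 kcal/mol, and the lower barrier is the cyclopentyl member's. From M06-2X/def2-TZVP to ωB97M-V/def2-TZVP the pentafluorophenyl member's barrier moves by -1.0 kcal/mol and the cyclopentyl member's by -0.7 kcal/mol; the gap between the two, counted as the cyclopentyl member's barrier less the pentafluorophenyl member's, changes from -3.6 kcal/mol to -3.3 kcal/mol, by 0.3 kcal/mol. Among 217 counted pairs that 172 reactions of the class form, the same change of level moves a barrier by 0.7 kcal/mol in the median and a pair's gap by 0.2 kcal/mol, sizes without sign; eight of ten gaps move by 0.4 kcal/mol or less; the order that is called at M06-2X/def2-TZVP, in 104 pairs, stands at ωB97M-V/def2-TZVP in 95, is turned round in none and is too close to call in 9; this pair is one of those counted. If a further pair of this class is in question, the estimate of the gap at ωB97M-V/def2-TZVP is the gap at M06-2X/def2-TZVP, to within 0.4 kcal/mol in eight cases of ten; a single barrier is another matter: its median move, 0.7 kcal/mol, is at least twice the gap's, 0.2 kcal/mol; none of these numbers says how accurate either level is. The gap of this pair moves by 0.3 kcal/mol, which lies within the 0.4 kcal/mol that covers eight cases of ten; the order of the two holds, with the cyclopentyl member the lower at M06-2X/def2-TZVP as at ωB97M-V/def2-TZVP.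

How often such an estimate holds was counted on some computed cases of the class; for further cases it may hold less often.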